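First look, the forecaster's: `CC(=O)O[C:6]1=[CH:4][C:2](=O)[C@H:8]1C#N>>CC(=O)O/[C:6]([CH:4]=[C:2]=O)=[CH:8]\C#N`. As drawn, from left to right, this step is an electrocyclic ring opening of a cyclobutenone to a vinylketene. The forecaster thought that everything would hang on the saturated ring bond.

I read the drawing for myself. The ring holds four carbons: C6, C4, C2 and C8. C2 carries the carbonyl oxygen. C8 carries the cyano group. C6 carries the acetoxy group. C2-C8 breaks. C4-C6 drops to a single bond. C2-C4 rises to a double bond. C6-C8 rises to a double bond as well. No new bond appears between atoms that were apart. That settles the bookkeeping, so I follow the forecaster's line.

The forecaster reasoned that the cost would depend on how well the stretching bond could be stabilised. It reasoned that opening the four-membered ring would supply the main driving force. The cyano group on C8 should take up the developing p character and lower the barrier. The acetoxy group on C6 should help the transition state somewhat. The forecaster judged that the ketene would be a high-energy group. The step should then be mildly exothermic or close to thermoneutral, and that should place the transition state centrally. The forecaster concluded that the barrier would be the intrinsic cost of opening a cyclobutenone, minus a lowering by both groups. It assumed that C2-C8 would be clearly stretched at the transition state.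

I have those commitments in front of me. Now I turn to the calculation, and I take the geometry first.

The calculation locates a saddle point with a single imaginary frequency of 443i cm-1. The path runs in one stage. Now the breaking bond. The optimised structures have C2-C8 measuring 1.61 Å at the reactant end of the path and C2-C8 measuring 2.14 Å at the transition state. The forecast of 2.10 Å for C2-C8 came out 0.04 Å too short, which counts as a hit.

Next I want all four changing bonds. Charges are IAO charges and bond orders are Wiberg bond orders in the IAO basis, at B3LYP-D3(BJ)/def2-SVP. The saddle point carries C2-C8 with a bond order of 0.38 at the transition state and C2-C4 with a bond order of 1.30. Its other two bonds are C6-C8 with a bond order of 1.19 and C4-C6 with a bond order of 1.40. C2-C8 has covered 58% of the way to its product bond order. As for the place of the saddle point on the path, the blind forecast that the transition state would be central holds: the saddle point is central.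

I check the two ends of the breaking bond for charge. The calculation has 0.39 e on C2 at the reactant end of the path and 0.43 e on C2 at the transition state. The other end carries -0.21 e on C8 at the reactant end of the path and -0.32 e on C8 at the transition state.

I leave the energies for last. Barriers are counted from the minimum at the reactant end of the path; unless something else is named they are given in electronic energy, in the gas phase, at ωB97X-D/def2-TZVP//B3LYP-D3(BJ)/def2-SVP. I fix the balance of the step: the calculation has a reaction energy of -1.5 kcal/mol in electronic energy between the minima at the two ends of the path at ωB97X-D/def2-TZVP//B3LYP-D3(BJ)/def2-SVP in the gas phase.

I check the media next. Going from the gas phase to a conductor-like polarizable continuum model of toluene at B3LYP-D3(BJ)/def2-SVP, in electronic energy, moves the barrier, counted from the minimum at the reactant end of the path, by 0.5 kcal/mol, which counts as about the same. Going from the gas phase to a conductor-like polarizable continuum model of acetonitrile at B3LYP-D3(BJ)/def2-SVP, in electronic energy, moves the barrier, counted from the minimum at the reactant end of the path, by 0.8 kcal/mol, which counts as about the same. Going from the gas phase to the SMD (solvation model based on density) continuum model of acetonitrile at B3LYP-D3(BJ)/def2-SVP, in electronic energy, raises the barrier, counted from the minimum at the reactant end of the path, by 1.4 kcal/mol.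

Last comes the climb itself. With the saddle point and the minima on both sides kept as optimised at B3LYP-D3(BJ)/def2-SVP, the barrier in electronic energy above the minimum at the reactant end of the path in the gas phase comes to 15.5 kcal/mol at B3LYP-D3(BJ)/def2-SVP, 16.1 kcal/mol at B3LYP/6-31G(d), 20.4 kcal/mol at ωB97X-D/6-311+G(d,p), 21.1 kcal/mol at ωB97X-D/def2-SVP and 19.9 kcal/mol at ωB97X-D/def2-TZVP. The blind forecast of 28.0 kcal/mol for the barrier in electronic energy above the minimum at the reactant end of the path at ωB97X-D/def2-TZVP//B3LYP-D3(BJ)/def2-SVP in the gas phase came out 8.1 kcal/mol too high.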